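What the forecaster could see were the structures, the bonds that change, the level and the medium; what it could not see was any number from the calculation. The step as drawn is `C/[N:7]=[C:4](C(F)F)/[CH:8]=[C:2](/C)[O:6][C:9](C)=O>>C[N:7](/[C:4](C(F)F)=[CH:8]\[C:2](C)=[O:6])[C:9](C)=O`. As drawn, from left to right, this step is a 1,5-shift of an acyl group from oxygen to nitrogen.

Which bonds are involved? In the drawing on the left, the acetyl carbon C9 is bonded to O6, and O6 is bonded to C2. C2 carries a methyl group and is joined by a double bond to C8. C8 is joined by a single bond to C4, and C4 carries the difluoromethyl group and a double bond to N7, which bears a methyl group. N7-C9 forms and O6-C9 breaks. C4-C8 rises to a double bond and C2-O6 rises to a double bond. N7-C4 drops to a single bond and C8-C2 drops to a single bond.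

How would the step run, seen from these structures alone? The forecaster pictured the lone pair on N7 attacking C9 with O6-C9 loosening in the same motion. It expected C9 to become partly tetrahedral.

What would that cost? The forecaster thought the difluoromethyl group on C4 would slow the attack somewhat. It reasoned that pyramidalizing C9 and bending the chain into a ring would cost energy as well.

What would the geometry at the top look like? The forecaster expected N7-C9 to be long at that point. It expected O6-C9 to be stretched only modestly from its ester value. The forecaster judged that the transition state would be central, after weighing the uneven bond changes against the partly stretched breaking bond.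

How high is the barrier, then? The energies need a convention first. The level is PBE0-D3(BJ)/def2-SVP//B3LYP-D3(BJ)/def2-SVP in the gas phase and the energies are given in enthalpy, unless something else is named; a barrier is counted from the minimum at the reactant end of the path. Over the whole step the calculation places a reaction energy of -12.8 kcal/mol in enthalpy between the minima at the two ends of the path at PBE0-D3(BJ)/def2-SVP//B3LYP-D3(BJ)/def2-SVP in the gas phase. On the geometries optimised at B3LYP-D3(BJ)/def2-SVP, the saddle point's and those of the minima on both sides, the barrier in enthalpy above the minimum at the reactant end of the path in the gas phase comes to 6.3 kcal/mol at B3LYP-D3(BJ)/def2-SVP, 9.0 kcal/mol at M06-2X/6-31G(d), 8.4 kcal/mol at ωB97M-V/def2-TZVP, 7.6 kcal/mol at ωB97X-D/6-311+G(d,p) and 4.6 kcal/mol at PBE0-D3(BJ)/def2-SVP. The blind forecast of 26.0 kcal/mol for the barrier in enthalpy above the minimum at the reactant end of the path at PBE0-D3(BJ)/def2-SVP//B3LYP-D3(BJ)/def2-SVP in the gas phase came out 21.4 kcal/mol too high.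

What moves at the top of the climb? The calculation finds a single imaginary frequency of 289i cm-1. Of the stretching of the two forming and breaking bonds in the imaginary mode, N7-C9 makes up 79%.

How long are the two bonds of the acyl transfer? The bond being made runs from N7-C9 at 1.84 Å at the transition state to N7-C9 at 1.39 Å at the product end of the path. The blind forecast of 1.95 Å for N7-C9 at the transition state came out 0.11 Å too long, which counts as a hit. The bond being broken runs from O6-C9 at 1.38 Å at the reactant end of the path to O6-C9 at 1.55 Å at the transition state. The forecast of 1.60 Å for O6-C9 came out 0.05 Å too long, which counts as a hit.

What do the atoms at the reacting centre carry? Charges are IAO charges and bond orders are Wiberg bond orders in the IAO basis, at B3LYP-D3(BJ)/def2-SVP. The nitrogen goes from -0.27 e on N7 at the reactant end of the path to -0.18 e on N7 at the transition state. The oxygen goes from -0.33 e on O6 at the reactant end of the path to -0.36 e on O6 at the transition state. The acetyl carbon goes from 0.54 e on C9 at the reactant end of the path to 0.51 e on C9 at the transition state.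

What do the six changing bonds look like at that point? The optimised structure has a bond order of 0.47 for N7-C9 and a bond order of 0.68 for O6-C9. The framework between the two ends of the shift carries a bond order of 1.24 for C4-C8 and a bond order of 1.24 for C2-O6. Its other pair of bonds comes to a bond order of 1.60 for N7-C4 and a bond order of 1.49 for C8-C2.

How far have the bonds come? N7-C9 has covered 40% of the way to its product bond order, and O6-C9 has covered 31% of the way to its product bond order. The computed changes come with a synchronicity of 0.87 at the transition state. The two forming and breaking bonds have made 35% of their change in bond order on average at the transition state. The blind forecast that the transition state would be central does not hold: the transition state is early.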